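`CC[C:2]#[N+:8][O-:1].CO[C:9]#[CH:4]>>CC[c:2]1[n:8][o:1][c:9](OC)[cH:4]1`

`CC[C:2]#[N+:8][O-:1].COB(OC)[C:9]#[CH:4]>>CC[c:2]1[n:8][o:1][c:9](B(OC)OC)[cH:4]1`

Taken from left to right as drawn, each of the two reactions is a 1,3-dipolar cycloaddition of a nitrile oxide to an alkyne.

Single change between the two drawings: the group on C9 is a methoxy group in the methoxy member and a dimethoxyboryl group in the dimethoxyboryl member. Left-hand side of each: two separate molecules. One is the nitrile oxide, identical in both members, with an ethyl group on C2, C2-N8 drawn as a triple bond, a positive charge on N8, and O1 on N8 with a negative charge. The other is a terminal alkyne, with C4-C9 drawn as a triple bond, C4 bearing hydrogen and C9 bearing the varied group. Right-hand side of each: one molecule, with a five-membered ring running C2, N8, O1, C9, C4. Two bonds are new there: C2-C4 and O1-C9 form, closing that ring. No connection between two atoms is gone. C2-N8 and C4-C9, triple on the left, are ring bonds on the right, and the formal charges on N8 and O1 are gone. The varied group sits directly on C9, an atom whose bonds change, on both sides. On the left, C9 is an alkyne carbon, bonded to the group through oxygen in the methoxy member and through boron in the dimethoxyboryl member. On the right, C9 is the ring carbon bonded to O1 and C4.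

One definition serves both members: right-hand side less left-hand side, taken between the separate, relaxed molecules of the two sides; the four reaction energies are electronic energies, computed for the gas phase; lower means further towards the negative; at 1.0 kcal/mol or less apart, two reaction energies are too close to call; reactants and products keep the structures optimised at B3LYP-D3(BJ)/def2-SVP, at whichever level their energy is computed.

The methoxy member has a reaction energy of -90.6 kcal/mol at B3LYP-D3(BJ)/def2-SVP, the dimethoxyboryl member one of -78.4 kcal/mol: a difference of 12.2 kcal/mol, and the methoxy member lies lower.

At ωB97M-V/def2-TZVP, -94.4 kcal/mol is computed as the reaction energy of the methoxy member, -79.9 kcal/mol as that of the dimethoxyboryl member; the two differ by 14.5 kcal/mol, with the methoxy member the lower.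

Run the dimethoxyboryl member's reaction forwards and the methoxy member's backwards, on paper: the energy of that exchange is the dimethoxyboryl member's reaction energy less the methoxy member's.

The methoxy member's reaction energy shifts by -3.8 kcal/mol between B3LYP-D3(BJ)/def2-SVP and ωB97M-V/def2-TZVP; the dimethoxyboryl member's shifts by -1.5 kcal/mol: the difference goes from +12.2 kcal/mol to +14.5 kcal/mol, a change of 2.3 kcal/mol.

From 172 reactions of this class 245 pairs were formed and counted: signs aside, the median is 3.2 kcal/mol for a reaction energy's shift and 0.5 kcal/mol for a difference's change, and 1.1 kcal/mol bounds the change in eight pairs out of ten; ranking is possible at B3LYP-D3(BJ)/def2-SVP for 156 pairs: at ωB97M-V/def2-TZVP the ranking comes out the same in 135, opposite in none, too close to call in 21; the pairs counted for the class include this pair.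

For one more pair from the class, no correction is applied: the difference at B3LYP-D3(BJ)/def2-SVP is taken over at ωB97M-V/def2-TZVP, and eight times out of ten that misses by 1.1 kcal/mol or less; the ranking is kept in 135 of 156 ranked pairs; single reaction energies are shifted at least twice as much, 3.2 kcal/mol against 0.5 kcal/mol in the median; the 1.1 kcal/mol reflects how the differences scatter, not how accurate either level is.

This pair's own difference changes by 2.3 kcal/mol between the two settings, outside the rule's 1.1 kcal/mol; at B3LYP-D3(BJ)/def2-SVP as at ωB97M-V/def2-TZVP, the lower reaction energy belongs to the methoxy member.

How often such an estimate holds was counted on some computed cases of the class; for further cases it may hold less often.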